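Which groups sit on or next to the reacting atoms of this step? The drawing holds the answer: `O=c1o[cH:2][c:4](C(F)(F)F)[cH:1][cH:3]1.COB(OC)[C:7]#[CH:5]>>COB(OC)[C:7]1=[CH:5][C@@H:2]2OC(=O)[C@H:3]1[CH:1]=[C:4]2C(F)(F)F`

The step drawn here, read from left to right, is a Diels-Alder reaction of a 2-pyrone with an alkyne.

On the left stand two molecules. In the pyrone `O=c1[cH:3][cH:1][c:4](C(F)(F)F)[cH:2]o1`, C2 carries the ring oxygen and C3 stands next to the carbonyl carbon. The trifluoromethyl group sits on C4, the neighbour of C2. In the alkyne `[CH:5]#[C:7]B(OC)OC`, C7 carries the dimethoxyboryl group and C5 carries a hydrogen.

Which bonds are new, and which are gone? Two bonds form: C3-C7 joins the carbon next to the carbonyl to the boron-bearing alkyne carbon, and C2-C5 joins the carbon on the ring oxygen to the alkyne carbon with the hydrogen. As drawn, no bond breaks outright.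

What becomes of the multiple bonds? The triple bond C7-C5 of the alkyne is a double bond on the right. C3-C1 drops to a single bond, C4-C2 drops to a single bond, and C1-C4 rises to a double bond.

What stands on the right? There is one molecule, `COB(OC)[C:7]1=[CH:5][C@@H:2]2OC(=O)[C@H:3]1[CH:1]=[C:4]2C(F)(F)F`, and it is bicyclic. Three bridges of two atoms each join C2 and C3: C5 and C7, then C4 and C1, then the ring oxygen and the carbonyl carbon. The drawing gives C2 and C3 as stereocentres.

Each reaction energy is the difference between the separate, relaxed molecules of the two sides: what the product side has, less what the reactant side has; a single level serves throughout, B3LYP-D3(BJ)/def2-SVP in the gas phase, for geometries and harmonic frequencies too; throughout this class two molecules become one; each species counts as an ideal gas at 1 atm, 298.15 K. The electronic reaction energy of this step, -34.7 kcal/mol, becomes -16.1 kcal/mol in free energy: the correction amounts to +18.6 kcal/mol. By itself the entropy term is +15.3 kcal/mol: of two molecules' translation and rotation only one molecule's is left in the product; beside the entropy term stands +3.3 kcal/mol of zero-point energy and thermal enthalpy. Class aside, over 22,021 computed steps in which two molecules become one, none larger than 28 non-hydrogen atoms, the middle one of the corrections is +18.1 kcal/mol; four in five stay between +16.1 kcal/mol and +19.7 kcal/mol; where no class is known, add 18.1 kcal/mol to the electronic reaction energy and keep a margin of 2.0 kcal/mol. That margin comes from the classes counted, most of them cycloadditions, and does not hold for every class: many steps that join two molecules add only about 15 kcal/mol. Narrowed to this class (389 counted steps) the median correction is +18.1 kcal/mol and four in five fall between +16.6 kcal/mol and +18.9 kcal/mol; this step lies inside that range. The reaction energy in free energy of a further step of this class is estimated by its electronic reaction energy plus 18.1 kcal/mol, the margin being 1.5 kcal/mol (how far that range reaches from its median); it is the correction's spread that the margin measures: how accurate the reaction energy is at this level is another matter. On this step the coarser rule gives -16.6 kcal/mol against -16.1 kcal/mol computed: 0.5 kcal/mol apart, inside the coarser rule's margin of 2.0 kcal/mol. With the class's median instead, -34.7 kcal/mol plus 18.1 kcal/mol makes -16.6 kcal/mol, 0.5 kcal/mol away from the computed -16.1 kcal/mol, inside the class's margin of 1.5 kcal/mol; of the two rules neither lands nearer.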